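`C[C:2](=[CH2:1])[N-:5][N+:8]#[C:9]c1ccccc1`

The bonds to be made and broken lie among C9, C1, C2, N5 and N8 of `C[C:2](=[CH2:1])[N-:5][N+:8]#[C:9]c1ccccc1>>C[C:2]1=[N:5][N:8]=[C:9](c2ccccc2)[CH2:1]1`. As drawn, from left to right, this step is a 1,5-electrocyclisation of an N-vinyl nitrile imine.

What stands in the reactant? It is an open chain of five atoms, with a methyl group and a phenyl group as its only branches. C1 is a methylene end, double-bonded to C2. C2 bears the methyl group and is single-bonded to N5. N5 carries a formal negative charge and has no hydrogen. N8, its neighbour, carries a formal positive charge, also has no hydrogen, and is triple-bonded to C9. C9 bears the phenyl group. C1 and C9 stand at the two ends of the chain, with no bond between them.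

Which bond is new? C9-C1 forms. It joins the two ends of the chain, so a ring closes. This is the one bond that forms here, and no bond breaks outright.

What happens to the bonds already present? C2-C1 drops to a single bond. N5-C2 rises to a double bond. C9-N8 drops from the triple bond of the reactant to a double bond. The link between the two nitrogens is drawn single on both sides of the arrow. No hydrogen changes its place.

What is new in the product? `C[C:2]1=[N:5][N:8]=[C:9](c2ccccc2)[CH2:1]1` has a five-membered ring of three carbons and two nitrogens, and no formal charge on any atom. C1 now bears two hydrogens and two single bonds within the ring, and C2 and C9 keep their methyl and phenyl groups as the ring's substituents.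

Gas phase, electronic energies, barriers from the reactant at its lowest located minimum; the geometries come from B3LYP-D3(BJ)/def2-SVP. 18.5 kcal/mol at M06-2X/def2-TZVP, 13.6 kcal/mol at ωB97M-V/def2-TZVP: this step's barrier moves by -4.9 kcal/mol between the two. Of its class 52 steps are computed alike: for them that move has a median of -4.8 kcal/mol, and eight of ten lie between -5.1 kcal/mol and -3.7 kcal/mol: this step lies inside that span. What to allow for on a next step of this class computed alike: 1.1 kcal/mol around the barrier at M06-2X/def2-TZVP with the class's median added, as in eight of ten or more of these steps. This step's own sum, 13.7 kcal/mol, misses its barrier at ωB97M-V/def2-TZVP by 0.1 kcal/mol: within the allowance; without the median added the miss is 4.9 kcal/mol; this step is one of the 52 steps counted.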